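`C[N+:7]([B-:1](F)(F)[CH2:4][C:5](c1cccc(C#N)c1)=[CH2:6])=[CH2:9]>>C[N:7]([B:1](F)F)[CH2:9][CH2:6][C:5](c1cccc(C#N)c1)=[CH2:4]`

`C[N+:7]([B-:1](F)(F)[CH2:4][C:5](c1cccc(F)c1)=[CH2:6])=[CH2:9]>>C[N:7]([B:1](F)F)[CH2:9][CH2:6][C:5](c1cccc(F)c1)=[CH2:4]`

As drawn, from left to right, either reaction is a transfer of the allyl group from boron to the imine carbon within the adduct of an allylborane with an imine, over a ring of six, giving an aminoborane.

The reacting skeleton is the same in the 3-cyanophenyl member and the 3-fluorophenyl member, the first and the second reaction drawn. N7 carries a methyl group, a double bond to the methylene carbon C9 and a bond to B1, and it bears the formal positive charge. B1 bears the formal negative charge and holds two fluorines and the methylene carbon C4. C4 is joined to C5, and C5 has a double bond to the terminal methylene carbon C6, so the allyl unit runs C4, C5, C6 with an aryl ring on its middle carbon.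

In the same step the new bond C6-C9 forms and C4-B1 breaks. C5-C4 rises to a double bond, while C6-C5 and N7-C9 each drop to a single bond.

One thing differs, and it sits on the aryl ring. The 3-cyanophenyl member has a cyano group there, the 3-fluorophenyl member a fluorine atom, and in both the group stands meta to the ring carbon bonded to C5. C5 is next to C4 and C6, the two carbons whose bonds form or break, so the varied group is further off, out on the ring.

Each product is a neutral aminoborane. N7 holds its methyl group, B1 with the two fluorines, and C9. C9 is joined through C6 to C5, which keeps the aryl ring and ends in a terminal double bond to C4.

No structure is optimised anew for the other kind of energy: geometries and harmonic frequencies are those of B3LYP-D3(BJ)/def2-SVP; which barrier is the lower is said only for gaps over 1.0 kcal/mol; both members' barriers are counted from the reactant at its lowest located minimum; the barriers are given at B3LYP-D3(BJ)/def2-SVP, in the gas phase, all of them; for the free energies every molecule counts as an ideal gas at 1 atm and 298.15 K. Each member's transition state is a boat; the chair paths are not compared here.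

For the 3-cyanophenyl member the barrier in electronic energy is 13.6 kcal/mol, for the 3-fluorophenyl member it is 12.6 kcal/mol; at 1.0 kcal/mol apart the two are too close to call.

In free energy one finds a barrier of 14.8 kcal/mol for the 3-cyanophenyl member and of 13.6 kcal/mol for the 3-fluorophenyl member; the gap is 1.2 kcal/mol, and the lower barrier is the 3-fluorophenyl member's.

Between electronic energy and free energy the two barriers move by +1.2 kcal/mol (the 3-cyanophenyl member) and +1.0 kcal/mol (the 3-fluorophenyl member); the gap between the two, counted as the 3-fluorophenyl member's barrier less the 3-cyanophenyl member's, changes from -1.0 kcal/mol to -1.2 kcal/mol, by 0.2 kcal/mol.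

Over 101 counted pairs, made of 97 reactions of this class, 1.6 kcal/mol is the median size of a barrier's move and 0.3 kcal/mol that of a gap's; eight of ten gaps move by 0.7 kcal/mol or less; the order that is called in electronic energy, in 71 pairs, stands in free energy in 64, is turned round in none and is too close to call in 7; the count takes in this pair too.

Where a further pair of the class comes in, take the gap in electronic energy as the estimate of the gap in free energy, usually to within 0.7 kcal/mol; the barriers themselves move at least twice as far: 1.6 kcal/mol in the median against 0.3 kcal/mol; none of these numbers says how accurate the harmonic treatment is.

For this pair the gap's move is 0.2 kcal/mol: within the 0.7 kcal/mol that covers eight cases of ten; the order of the two is too close to call in electronic energy and called in free energy, with the 3-fluorophenyl member the lower.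

How often such an estimate holds was counted on some computed cases of the class; for further cases it may hold less often.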